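Look at what sits on the reacting atoms in `O=[N+]([O-])/[CH:3]=[CH:9]/[CH:2]=[CH2:6].Brc1ccc(C[CH:5]=[O:1])cc1>>O=[N+]([O-])[C@H:3]1[CH:9]=[CH:2][CH2:6][C@@H:5](Cc2ccc(Br)cc2)[O:1]1`. C3 carries the nitro group and stands at one end of the four-carbon chain C3, C9, C2, C6. At the other end, C6 is a bare methylene. In the second molecule, C5 is the aldehyde carbon, double-bonded to O1, and its neighbour is the methylene that bears the bromophenyl ring.

As drawn, from left to right, this step is a hetero-Diels-Alder reaction of a diene with a heterodienophile.

Which bonds change? Two bonds form, C6-C5 and C3-O1. C5-O1 drops to a single bond. C9-C3 drops to a single bond, C6-C2 drops to a single bond, and C2-C9 rises to a double bond. In the endo transition state the reacting atoms form a ring of six atoms.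

What would you expect from the structures alone? The forecaster reasoned that the carbonyl group would be a poor partner, with a strong carbon-oxygen pi bond and no further withdrawing group on the aldehyde. It reasoned that the nitro group would lower the electron richness of the diene. The barrier should therefore stand above that of an ordinary carbon-carbon cycloaddition. For the overall energy, the forecaster expected two pi bonds to be traded for two sigma bonds. It reasoned that the nitro group would lose its conjugation on a saturated carbon and pay for that in stabilization. The step should then run downhill, though less so than an all-carbon cycloaddition.

So how high is the barrier? Unless something else is named, an energy here is an electronic energy at ωB97M-V/def2-TZVP on geometries from B3LYP-D3(BJ)/def2-SVP in the gas phase and a barrier is counted from the separated molecules. The calculation gives a barrier that comes to 25.1 kcal/mol in electronic energy above the separated molecules at ωB97M-V/def2-TZVP//B3LYP-D3(BJ)/def2-SVP in the gas phase. On the height of the climb, the blind forecast of 29.0 kcal/mol for the barrier in electronic energy above the separated molecules at ωB97M-V/def2-TZVP//B3LYP-D3(BJ)/def2-SVP in the gas phase turned out 3.9 kcal/mol too high.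

Where do you start counting? The two partners can also sit in a complex, and that complex is a starting point of its own. From there the climb comes out as a barrier that comes to 34.4 kcal/mol in electronic energy above the complex of the two partners at ωB97M-V/def2-TZVP//B3LYP-D3(BJ)/def2-SVP in the gas phase.

Now go to the level on which the geometries were optimised. Counted from the complex of the two partners the barrier in electronic energy at B3LYP-D3(BJ)/def2-SVP in the gas phase is 12.6 kcal/mol higher than counted from the separated molecules. One caution: in a basis of this size each partner borrows the other's basis functions once the two are close, which lowers the complex and the transition state by a few kcal/mol against the separated molecules (basis-set superposition).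

Next, keep the geometries and change the method. What happens to the barrier? On the geometries optimised at B3LYP-D3(BJ)/def2-SVP, the saddle point's and those of the minima on both sides, the barrier in electronic energy above the separated molecules in the gas phase comes to 18.5 kcal/mol at B3LYP-D3(BJ)/def2-SVP, 23.8 kcal/mol at B3LYP-D3(BJ)/def2-TZVP, 25.5 kcal/mol at M06-2X/def2-TZVP, 20.8 kcal/mol at PBE0-D3(BJ)/def2-TZVP and 25.1 kcal/mol at ωB97M-V/def2-TZVP. Take the shifts in turn. From B3LYP-D3(BJ)/def2-SVP to B3LYP-D3(BJ)/def2-TZVP//B3LYP-D3(BJ)/def2-SVP the barrier, counted from the separated molecules, rises by 5.3 kcal/mol; both barriers are in electronic energy in the gas phase. From B3LYP-D3(BJ)/def2-SVP to M06-2X/def2-TZVP//B3LYP-D3(BJ)/def2-SVP the barrier, counted from the separated molecules, rises by 7.0 kcal/mol; both barriers are in electronic energy in the gas phase. From B3LYP-D3(BJ)/def2-SVP to PBE0-D3(BJ)/def2-TZVP//B3LYP-D3(BJ)/def2-SVP the barrier, counted from the separated molecules, rises by 2.3 kcal/mol; both barriers are in electronic energy in the gas phase.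

Where does the step lead? The step ends with a reaction energy that comes to -30.3 kcal/mol in electronic energy between the separate, relaxed molecules of the two sides at ωB97M-V/def2-TZVP//B3LYP-D3(BJ)/def2-SVP in the gas phase. The blind forecast of -17.0 kcal/mol for the reaction energy in electronic energy between the separate, relaxed molecules of the two sides at ωB97M-V/def2-TZVP//B3LYP-D3(BJ)/def2-SVP in the gas phase turned out 13.3 kcal/mol too high. The path has a reaction energy that comes to -18.4 kcal/mol in electronic energy between the minima at the two ends of the path at ωB97M-V/def2-TZVP//B3LYP-D3(BJ)/def2-SVP in the gas phase. The same path also carries a reaction energy that comes to -15.4 kcal/mol in electronic energy between the minima at the two ends of the path at B3LYP-D3(BJ)/def2-SVP in the gas phase.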